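`C[Si](C)(C)[C@@H:5]1[C:7](=O)[CH:4]=[C:2]1c1ccoc1>>C[Si](C)(C)/[CH:5]=[C:2](\c1ccoc1)[CH:4]=[C:7]=O`

`C[Si](C)(C)[C@H:5]1[C:7](=O)[CH:4]=[C:2]1c1ncco1>>C[Si](C)(C)/[CH:5]=[C:2](\c1ncco1)[CH:4]=[C:7]=O`

Taken from left to right as drawn, the one reaction is an electrocyclic ring opening of a cyclobutenone to a vinylketene and so is the other.

One swap separates the two reactions: the group on C2 is a 3-furyl ring in the 3-furyl member and an oxazol-2-yl ring in the oxazol-2-yl member. The 3-furyl ring is five-membered with one oxygen, and the carbon joined to C2 has two carbon neighbours in that ring. The oxazol-2-yl ring is five-membered with one nitrogen and one oxygen, and the carbon joined to C2 stands between those two atoms.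

On the left-hand side of each reaction is a four-membered ring of C2, C4, C7 and C5. C7 is the carbonyl carbon, C2 and C4 share the ring double bond, and C5 carries a trimethylsilyl group and a hydrogen. On the right-hand side the ring is open: a chain runs C5, C2, C4, C7, and C7 is now a ketene carbon. For both members, C7-C5 breaks, C2-C5 rises to a double bond, C7-C4 rises to a double bond, and C4-C2 drops to a single bond.

The changed group sits on C2 on both sides, directly on an atom whose bonds change: a ring atom on the left, the chain atom between C5 and C4 on the right.

At neither level is a structure relaxed again: reactants and products stand as optimised at B3LYP-D3(BJ)/def2-SVP; what is compared throughout is the electronic reaction energy in the gas phase; which member has the lower, that is the more negative, reaction energy is said only for differences above 1.0 kcal/mol; both reaction energies are defined alike: the difference between the reactant and the product, each at its lowest located minimum, with the left-hand side subtracted.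

At B3LYP-D3(BJ)/def2-SVP the 3-furyl member shows a reaction energy of 2.5 kcal/mol, the oxazol-2-yl member one of -1.5 kcal/mol; the two differ by 4.0 kcal/mol, with the oxazol-2-yl member the lower.

At ωB97M-V/def2-TZVP, 3.2 kcal/mol is computed as the reaction energy of the 3-furyl member, 0.4 kcal/mol as that of the oxazol-2-yl member; the difference comes to 2.8 kcal/mol, and the lower value belongs to the oxazol-2-yl member.

The oxazol-2-yl member's reaction energy less the 3-furyl member's equals the energy of an exchange on paper, in which the oxazol-2-yl member's reaction runs forwards and the 3-furyl member's backwards.

Putting ωB97M-V/def2-TZVP in place of B3LYP-D3(BJ)/def2-SVP shifts the 3-furyl member's reaction energy by +0.7 kcal/mol and the oxazol-2-yl member's by +1.9 kcal/mol; the difference was -4.0 kcal/mol and becomes -2.8 kcal/mol: a change of 1.2 kcal/mol.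

Within the class (350 counted pairs from 307 reactions), 0.8 kcal/mol is the median size of a difference's change, 2.2 kcal/mol that of a reaction energy's shift; in eight pairs out of ten the change is 1.4 kcal/mol or less; 259 pairs can be ranked at B3LYP-D3(BJ)/def2-SVP, and at ωB97M-V/def2-TZVP the ranking is unchanged in 214, reversed in none and lost, as too close, in 45; this pair was itself counted.

On a further pair from this class, take the difference at ωB97M-V/def2-TZVP to be its value at B3LYP-D3(BJ)/def2-SVP: within 1.4 kcal/mol of that value eight times out of ten; the lower member stays the lower in 214 of 259 pairs that can be ranked; one reaction energy alone shifts by 2.2 kcal/mol in the median, at least double the 0.8 kcal/mol of a difference; what is measured is the change of level, not the error of either level.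

Held against that rule, this pair's difference changes by 1.2 kcal/mol, within the rule's 1.4 kcal/mol; the ranking is the same both times: the oxazol-2-yl member lies lower at B3LYP-D3(BJ)/def2-SVP and at ωB97M-V/def2-TZVP.

How often such an estimate holds was counted on some computed cases of the class; for further cases it may hold less often.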